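Start with what the forecaster could see, and what it could not. It had the drawn structures, the list of bonds that change, the method and the medium. It had no energy, no length, no bond order. You are in the same position for the next few minutes, so look at the reactant, `C[CH:1]([NH2:6])[NH:3][NH:5]O`. C1 carries a methyl group, the amino nitrogen N6 and the nitrogen N3. N3 is joined to N5, and N5 carries a hydroxyl group and the hydrogen H5. On the product side you find `C[CH-:1]/[NH+:3]=[N:5]\O` and ammonia, `[NH3:6]`. What has to happen? C1-N6 breaks, N5-H5 breaks, and N6-H5 forms. The hydrogen passes from one nitrogen to the other while the amino group leaves its carbon. As drawn, the remaining fragment has a negative formal charge on C1 and a positive one on N3.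

How did the forecaster get from there to its guesses? The forecaster pictured H5 crossing within a small cycle of the atoms N6, C1, N3, N5 and H5. It reasoned that N5-H5 would have to bend away from its usual direction to reach N6, and that this should be costly. The forecaster judged the charge-separated fragment to be poorly stabilised in the gas phase, so it expected the products to lie above the reactant. From that the forecaster inferred a transition state that would look like the products. It expected C1-N6 to be stretched beyond a normal single bond there. It expected N5-H5 to be elongated too, with H5 closer to N6 than to N5. A cramped hydrogen transfer coupled to a cleavage that separates charge should, the forecaster concluded, carry a high barrier.

Now the calculation, one item at a time. Take the geometry of the saddle point and begin with the carbon-nitrogen bond. The optimised structures have C1-N6 measuring 1.47 Å at the reactant end of the path, and then C1-N6 measuring 1.97 Å at the transition state. On this distance, the forecast of 2.15 Å for C1-N6 is 0.18 Å longer than the calculated value.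

What about the hydrogen? The path starts with N5-H5 measuring 1.03 Å at the reactant end of the path, and the saddle point shows N5-H5 measuring 1.63 Å at the transition state. The forecast of 1.30 Å for N5-H5 is 0.33 Å shorter than the calculated value. On the other side of the hydrogen you find N6-H5 measuring 1.12 Å, against N6-H5 measuring 1.02 Å at the product end of the path. The motion across the saddle point has a single imaginary frequency of 650i cm-1, and N5-H5 makes up 65% of the stretching of the three forming and breaking bonds in the imaginary mode.

How far have the bonds come? You need a convention for that question: the charges are IAO charges and the bond orders are of Wiberg's kind, in the IAO basis, at B3LYP-D3(BJ)/def2-SVP. With that settled, N6-H5 has covered 73% of the way to its product bond order at the transition state, and N5-H5 has covered 73% of the way to its product bond order. For the leaving group, C1-N6 has covered 56% of the way to its product bond order. On average the three forming and breaking bonds stand at 67% of their change in bond order. As to where the saddle point stands on the path, the blind forecast that the transition state would be late holds: the saddle point is late.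

That leaves the height. A word on bookkeeping: unless something else is named, an energy here is an electronic energy at ωB97M-V/def2-TZVP on geometries from B3LYP-D3(BJ)/def2-SVP in the gas phase, and a barrier is counted from the minimum at the reactant end of the path. Between the ends of the path the computation gives a reaction energy in electronic energy between the minima at the two ends of the path at ωB97M-V/def2-TZVP//B3LYP-D3(BJ)/def2-SVP in the gas phase that comes to 20.4 kcal/mol. How high is the climb? It comes out as a barrier of 55.3 kcal/mol in electronic energy above the minimum at the reactant end of the path at ωB97M-V/def2-TZVP//B3LYP-D3(BJ)/def2-SVP in the gas phase. Set against this number, the blind forecast of 48.0 kcal/mol for the barrier in electronic energy above the minimum at the reactant end of the path at ωB97M-V/def2-TZVP//B3LYP-D3(BJ)/def2-SVP in the gas phase lies 7.3 kcal/mol under the calculated value.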